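`C[N+:3]([C-:2](C1CCCC1)[CH:4]=[CH2:7])=[CH2:8]`

The bonds to make and break all lie among the labelled atoms C2, N3, C4, C7 and C8 of this reaction: `C[N+:3]([C-:2](C1CCCC1)[CH:4]=[CH2:7])=[CH2:8]>>C[N:3]1[C:2](C2CCCC2)=[CH:4][CH2:7][CH2:8]1`. As drawn, from left to right, this step is a 1,5-electrocyclisation of a C-vinyl azomethine ylide. On the left stands an open-chain molecule with two charges drawn on it. N3 carries the plus charge and a methyl group, and it is double-bonded to C8, a bare methylene end. Its other neighbour is C2, which carries the minus charge. C2 has two substituents of its own: a cyclopentyl ring, attached through one ring carbon, and the vinyl group made up of C4 and C7. C4 bears one hydrogen, and C7 is a second methylene end, joined to C4 by a double bond. So the reacting chain runs C8, N3, C2, C4, C7, with a methylene end at each terminus. The methyl group and the cyclopentyl ring stay as they are in the drawing. The one bond that has to be made from scratch is C8-C7, between the two methylene ends, and it closes the chain on itself. The other three changes are changes of order: N3-C8 drops to a single bond, C4-C7 drops to a single bond, and C2-C4 rises to a double bond. No atom leaves and no hydrogen changes place, so both sides have the same formula. What is new on the right is a five-membered ring of one nitrogen and four carbons: N3 is now a neutral ring nitrogen bearing the methyl group, C2 bears the cyclopentyl ring at one end of the ring double bond, and C7 and C8 are ring methylene groups. Barriers from the reactant at its lowest located minimum, in electronic energy, in the gas phase, on geometries optimised at B3LYP-D3(BJ)/def2-SVP. +0.6 kcal/mol: by so much this step's barrier moves from B3LYP-D3(BJ)/def2-SVP, 10.4 kcal/mol, to B3LYP-D3(BJ)/def2-TZVP, 11.0 kcal/mol. Its class, 93 steps computed alike, has a median of +0.5 kcal/mol for that change, with eight of ten from +0.3 kcal/mol to +1.0 kcal/mol: this step lies inside that span. Between B3LYP-D3(BJ)/def2-SVP and B3LYP-D3(BJ)/def2-TZVP the class's median move is small, +0.5 kcal/mol: on a next step of this class computed alike it is the allowance that counts: 0.5 kcal/mol around the barrier at B3LYP-D3(BJ)/def2-SVP with the median added, as in eight of ten or more of these steps. On this step itself 10.4 kcal/mol with the median added gives 10.9 kcal/mol, 0.1 kcal/mol from the 11.0 kcal/mol at B3LYP-D3(BJ)/def2-TZVP: within that allowance; with nothing added the two barriers lie 0.6 kcal/mol apart; this step is one of the 93 steps counted.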